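In `Clc1ccc([C:6]#[N+:4][CH-:10][C:2]2=[C:7]([CH3:5])CCC2)cc1>>Clc1ccc(/[CH:6]=[N:4]/[CH:10]=[C:2]2/CCC[C:7]2=[CH2:5])cc1`, H5-C6 forms. In the same step, H5-C5 breaks. The step drawn here, read from left to right, is a [1,6] shift of hydrogen from a methyl group, cis to the dipole on the far carbon of the vinyl group, to the nitrile carbon of a C-vinyl nitrile ylide, giving a 2-azatriene. H5 starts on C5, the methyl carbon attached to the five-membered ring, and ends on C6, the carbon that stands on the benzene ring. The skeleton between these two carbons changes with the transfer: C5-C7 rises to a double bond, C2-C10 rises to a double bond, C7-C2 drops to a single bond, and N4-C6 drops from a triple to a double bond.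

What is open can be put as questions. How high is the saddle point of this transfer? How far does that figure move with the kind of energy quoted, and how far with the method applied to the same geometries? Where does the step lead?

Here the level is ωB97M-V/def2-TZVP//B3LYP-D3(BJ)/def2-SVP in the gas phase, energies are told in electronic energy and a barrier is measured from the reactant at its lowest located minimum, save where something else is named. On that footing, the calculation places the transfer at a barrier of 18.0 kcal/mol at ωB97M-V/def2-TZVP//B3LYP-D3(BJ)/def2-SVP in the gas phase, in electronic energy, above the reactant at its lowest located minimum.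

The kinds of energy can now be taken in turn. Zero-point energy is the vibrational energy that a molecule retains even at absolute zero, in a minimum and at a saddle point alike. With this term included, the climb comes out as a barrier of 15.8 kcal/mol at ωB97M-V/def2-TZVP//B3LYP-D3(BJ)/def2-SVP in the gas phase, in electronic energy with zero-point energy, above the reactant at its lowest located minimum. Enthalpy gives a barrier of 14.9 kcal/mol at ωB97M-V/def2-TZVP//B3LYP-D3(BJ)/def2-SVP in the gas phase, in enthalpy, above the reactant at its lowest located minimum. Free energy gives a barrier of 17.8 kcal/mol at ωB97M-V/def2-TZVP//B3LYP-D3(BJ)/def2-SVP in the gas phase, in free energy (harmonic, 1 atm), above the reactant at its lowest located minimum. The treatment of the low modes gives a barrier of 17.2 kcal/mol at ωB97M-V/def2-TZVP//B3LYP-D3(BJ)/def2-SVP in the gas phase, in free energy (low modes after Grimme, 1 atm), above the reactant at its lowest located minimum. The standard state comes next, with a barrier of 17.8 kcal/mol at ωB97M-V/def2-TZVP//B3LYP-D3(BJ)/def2-SVP in the gas phase, in free energy (harmonic, 1 M), above the reactant at its lowest located minimum and a barrier of 17.2 kcal/mol at ωB97M-V/def2-TZVP//B3LYP-D3(BJ)/def2-SVP in the gas phase, in free energy (low modes after Grimme, 1 M), above the reactant at its lowest located minimum.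

The geometries now stay in place while the electronic method changes. On the geometries optimised at B3LYP-D3(BJ)/def2-SVP, the saddle point's and those of the minima on both sides, the barrier in electronic energy above the reactant at its lowest located minimum in the gas phase comes to 14.6 kcal/mol at B3LYP-D3(BJ)/def2-SVP, 16.1 kcal/mol at B3LYP-D3(BJ)/def2-TZVP, 17.4 kcal/mol at M06-2X/6-31G(d), 14.4 kcal/mol at PBE0-D3(BJ)/def2-TZVP and 18.0 kcal/mol at ωB97M-V/def2-TZVP. Taking the methods one at a time, in electronic energy in the gas phase, the change from B3LYP-D3(BJ)/def2-SVP to B3LYP-D3(BJ)/def2-TZVP//B3LYP-D3(BJ)/def2-SVP raises the barrier, counted from the reactant at its lowest located minimum, by 1.5 kcal/mol. For the next method, in electronic energy in the gas phase, the change from B3LYP-D3(BJ)/def2-SVP to M06-2X/6-31G(d)//B3LYP-D3(BJ)/def2-SVP raises the barrier, counted from the reactant at its lowest located minimum, by 2.8 kcal/mol. For the remaining one, in electronic energy in the gas phase, the change from B3LYP-D3(BJ)/def2-SVP to PBE0-D3(BJ)/def2-TZVP//B3LYP-D3(BJ)/def2-SVP moves the barrier, counted from the reactant at its lowest located minimum, by 0.2 kcal/mol: the two values count as about the same.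

The path ends with a -18.2 kcal/mol reaction energy at B3LYP-D3(BJ)/def2-SVP in the gas phase, in electronic energy, between the minima at the two ends of the path. The step also shows a -23.4 kcal/mol reaction energy at ωB97M-V/def2-TZVP//B3LYP-D3(BJ)/def2-SVP in the gas phase, in electronic energy, between the minima at the two ends of the path.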